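`C[Si](C)(C)[N:6]=[N+:5]=[N-:8].N#C[C:3](C#N)=[CH2:7]>>C[Si](C)(C)[N:6]1[N:5]=[N:8][CH2:7][C:3]1(C#N)C#N`

`CC[N:6]=[N+:5]=[N-:8].N#C[C:3](C#N)=[CH2:7]>>CC[N:6]1[N:5]=[N:8][CH2:7][C:3]1(C#N)C#N`

Read from left to right, both reactions drawn here are of one class: each is a 1,3-dipolar cycloaddition of an azide to an alkene.

The single change between the two structures is the group on N6: a trimethylsilyl group, bound through silicon, in the trimethylsilyl member, and an ethyl group, bound through its methylene carbon, in the ethyl member. In each reaction one molecule is an organic azide, a linear chain of three nitrogen atoms: N6 carries the group, N5 in the middle bears a formal positive charge, and N8 at the end bears a formal negative charge. The other molecule is the same alkene in both reactions: C3 carries two cyano groups and is doubly bonded to C7, a methylene end. Two new bonds form, N6-C3 and N8-C7. N6-N5 drops to a single bond, C3-C7 drops to a single bond, and no bond is drawn as breaking. The varied group sits directly on N6, an atom that gains a bond. Each product is a neutral five-membered ring of N6, N5, N8, C7 and C3, with the varied group on N6, both cyano groups on C3 and a double bond between N5 and N8.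

No structure is optimised anew for either level: the geometries are those of B3LYP-D3(BJ)/def2-SVP; which barrier is the lower is said only for gaps over 1.0 kcal/mol; the barriers are given in electronic energy, in the gas phase; for either member a barrier is the height above the separated molecules. At M06-2X/def2-TZVP, the trimethylsilyl member has a barrier of 19.3 kcal/mol and the ethyl member one of 17.5 kcal/mol: the ethyl member has the lower barrier, by 1.8 kcal/mol. At ωB97M-V/def2-TZVP one finds a barrier of 17.3 kcal/mol for the trimethylsilyl member and of 15.9 kcal/mol for the ethyl member; the gap is 1.4 kcal/mol, and the lower barrier is the ethyl member's. With the change of level the trimethylsilyl member's barrier moves by -2.0 kcal/mol and the ethyl member's by -1.6 kcal/mol; the gap, the ethyl member's barrier less the trimethylsilyl member's, goes from -1.8 kcal/mol to -1.4 kcal/mol: a move of 0.4 kcal/mol. With 837 pairs of 758 reactions of this class counted, the same change of level moves a barrier by 2.3 kcal/mol in the median and a pair's gap by 0.2 kcal/mol, sizes without sign; eight of ten gaps move by 0.4 kcal/mol or less; taken over the 483 pairs whose gap is called at M06-2X/def2-TZVP: the same order at ωB97M-V/def2-TZVP in 451, the other order in none, too close to call in 32; this pair is one of those counted. For a further pair of this class, what the gap is at M06-2X/def2-TZVP serves as the estimate at ωB97M-V/def2-TZVP, and eight of ten stay within 0.4 kcal/mol of that; the barriers themselves move at least twice as far: 2.3 kcal/mol in the median against 0.2 kcal/mol; these numbers leave aside how near either level comes to the truth. The gap of this pair moves by 0.4 kcal/mol, which lies within the 0.4 kcal/mol that covers eight cases of ten; the order of the two holds, with the ethyl member the lower at M06-2X/def2-TZVP as at ωB97M-V/def2-TZVP.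

How often such an estimate holds was counted on some computed cases of the class; for further cases it may hold less often.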